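How high is the barrier of this step in two kinds of calculation, and what do I allow for on a next step of its kind?

Take the structures as drawn: `C[C@H]1[C@H](S(C)(=O)=O)[C@@H:7]2[CH:6]=[N:4][C@@:8]1(C)[N:9]=[N:1]2>>C[C@H]1[C@H](S(C)(=O)=O)[CH:7]=[CH:6][N:4]=[C:8]1C.[N:1]#[N:9]`. As drawn, from left to right, this step is a retro-Diels-Alder loss of dinitrogen from the bicyclic adduct of an azine and an alkene.

The reactant has two bridgehead atoms, C7, which bears a hydrogen, and C8, which bears a methyl group, and three bridges of two atoms each run between them. One bridge is N1 and N9, joined by a double bond, with N1 on C7 and N9 on C8. The second is C6 and N4, also joined by a double bond, with C6 on C7 and N4 on C8. The third is a pair of saturated carbons: the one on C7 carries a methylsulfonyl group, the one on C8 a methyl group.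

Two bonds break, C8-N9 and N1-C7, and N1 and N9 leave as dinitrogen, with a triple bond between them. The bicycle opens to one six-membered ring with N4 as its nitrogen. In it C7-C6 rises to a double bond, with a hydrogen on each of C7 and C6; C8-N4 rises to a double bond, with the methyl group on C8; and C6-N4 drops to a single bond.

Counted from the reactant at its lowest located minimum: electronic energies, gas phase, geometries from B3LYP-D3(BJ)/def2-SVP throughout. +1.4 kcal/mol: by so much this step's barrier moves from M06-2X/def2-TZVP, 8.6 kcal/mol, to ωB97M-V/def2-TZVP, 10.0 kcal/mol. In its class, 376 steps computed alike, the same change comes to +1.3 kcal/mol in the median and to between +1.2 kcal/mol and +1.5 kcal/mol in eight of ten: this step lies inside that span. Take the barrier at M06-2X/def2-TZVP of a next step computed alike and add the median of its class; the barrier at ωB97M-V/def2-TZVP should lie within 0.2 kcal/mol of that: of the steps counted, eight of ten or more bear that out. Two distances for this step: 1.4 kcal/mol between its barriers at M06-2X/def2-TZVP and at ωB97M-V/def2-TZVP as they stand, 0.1 kcal/mol once the median is added (9.9 kcal/mol): the latter is within the allowance. The 376 steps counted include this step.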